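`FC(F)(F)/[CH:9]=[CH:1]/[CH:3]=[CH2:6].C1CC1[CH:7]=[O:4]>>FC(F)(F)[C@H:9]1[CH:1]=[CH:3][CH2:6][C@H:7](C2CC2)[O:4]1`

`[CH2:6]=[CH:3][CH:1]=[CH2:9].C1CC1[CH:7]=[O:4]>>C1CC1[C@H:7]1[CH2:6][CH:3]=[CH:1][CH2:9][O:4]1`

Each of the two reactions drawn here, read from left to right, is a hetero-Diels-Alder reaction of a diene with a heterodienophile.

Same in both members: the heterodienophile is cyclopropanecarbaldehyde, a cyclopropyl ring on the aldehyde carbon C7, with C7 double-bonded to O4. The diene in both is the carbon chain C6, C3, C1, C9, with a double bond at each end of the chain and C6 an unsubstituted methylene end. Two new bonds: C6-C7 forms, carbon to carbon, and C9-O4 forms, carbon to oxygen. No bond breaks in the drawing. C7-O4 drops to a single bond, C6-C3 drops to a single bond, C1-C9 drops to a single bond, and C3-C1 rises to a double bond.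

The one thing changed is the group on C9. The trifluoromethyl member has a trifluoromethyl group there, directly on an atom of a new bond. The hydrogen member has a hydrogen there: its diene is plain butadiene, with C9 a methylene end.

Both products are dihydropyrans, a ring of six atoms, O4, C9, C1, C3, C6 and C7, with cyclopropyl on C7. The trifluoromethyl member's product keeps its trifluoromethyl group on C9, next to O4. In the hydrogen member's product, C9 is a ring methylene.

At 1.0 kcal/mol or less a gap counts as too close to call; the kind of energy and the medium stay the same throughout: electronic energy, in the gas phase; a barrier means, for both members, the height above the separated molecules; one set of geometries, from B3LYP-D3(BJ)/def2-SVP, serves both levels. Each member's transition state is the exo one; the endo paths are not compared here.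

The trifluoromethyl member's barrier stands at 26.6 kcal/mol and the hydrogen member's at 25.4 kcal/mol at B3LYP-D3(BJ)/def2-SVP, a gap of 1.2 kcal/mol with the hydrogen member as the lower.

At B3LYP-D3(BJ)/def2-TZVP the barrier is 30.5 kcal/mol for the trifluoromethyl member and 28.4 kcal/mol for the hydrogen member; between the two lies a gap of 2.1 kcal/mol, the hydrogen member being the lower.

The change from B3LYP-D3(BJ)/def2-SVP to B3LYP-D3(BJ)/def2-TZVP moves the trifluoromethyl member's barrier by +3.9 kcal/mol and the hydrogen member's by +3.0 kcal/mol; the gap between the two, counted as the hydrogen member's barrier less the trifluoromethyl member's, changes from -1.2 kcal/mol to -2.1 kcal/mol, by 0.9 kcal/mol.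

Over 509 counted pairs, made of 516 reactions of this class, the median size of a barrier's move is 3.8 kcal/mol, that of a gap's move 0.3 kcal/mol; 0.9 kcal/mol or less holds for eight of ten gaps; where the gap is called at B3LYP-D3(BJ)/def2-SVP, in 357 pairs, the order holds at B3LYP-D3(BJ)/def2-TZVP in 334, turns in 1 and is too close to call in 22; this pair is among those counted.

With a further pair of the class in view, the gap at B3LYP-D3(BJ)/def2-TZVP is usually found within 0.9 kcal/mol of the gap at B3LYP-D3(BJ)/def2-SVP; a barrier by itself moves by 3.8 kcal/mol in the median, at least twice as far as a gap (0.3 kcal/mol); none of these numbers says how accurate either level is.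

The gap of this pair moves by 0.9 kcal/mol, which lies within the 0.9 kcal/mol of eight in ten; the hydrogen member has the lower barrier at B3LYP-D3(BJ)/def2-SVP and at B3LYP-D3(BJ)/def2-TZVP alike: the order holds.

How often such an estimate holds was counted on some computed cases of the class; for further cases it may hold less often.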